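In `c1ccc([N+:7](=[CH2:4])[O-:1])cc1.CO[C:8]#[CH:2]>>CO[C:8]1=[CH:2][CH2:4][N:7](c2ccccc2)[O:1]1` the bonds that have to be made are C4-C2 and O1-C8, and the bonds that lose order as drawn are C4-N7, a double bond in the reactant, and C2-C8, a triple bond in the reactant. The step drawn here, read from left to right, is a 1,3-dipolar cycloaddition of a nitrone to an alkyne. The nitrone `[CH2:4]=[N+:7]([O-:1])c1ccccc1` is a neutral molecule with two formal charges: N7 carries the positive one and O1 the negative one. N7 has three neighbours, namely O1, the methylene carbon C4 and a phenyl ring, which is attached through one of its six ring carbons and carries no substituent of its own. C4 bears two hydrogens and is bonded to no other heavy atom than N7. The alkyne `[CH:2]#[C:8]OC` has a terminal carbon and a substituted one: C2 bears a single hydrogen, and C8 bears a methoxy group through its oxygen. The labels pair the ends of the two molecules in one way. The methylene carbon C4 meets the hydrogen-bearing carbon C2, and the oxygen O1 meets the methoxy-bearing carbon C8. At the saddle point the reacting atoms form a ring of five atoms. The product `CO[C:8]1=[CH:2][CH2:4][N:7](c2ccccc2)[O:1]1` holds a new five-membered ring of O1, N7, C4, C2 and C8, closed by C4-C2 and O1-C8. In this ring C4-N7 drops to a single bond, C2-C8 is a double bond, and N7 and O1 bear no formal charge; N7 keeps the phenyl ring, C8 the methoxy group, and C2 its hydrogen. Electronic energies in the gas phase, barriers from the separated molecules; both levels on geometries from B3LYP-D3(BJ)/def2-SVP. 8.8 kcal/mol at B3LYP/def2-SVP, 2.8 kcal/mol at B3LYP-D3(BJ)/def2-SVP: this step's barrier moves by -6.0 kcal/mol between the two. The 194 steps of its class computed alike show -7.7 kcal/mol in the median for that change, eight of ten between -9.1 kcal/mol and -6.1 kcal/mol: this step lies over the upper end of that span. A next step of this class computed alike: its barrier at B3LYP/def2-SVP plus the class's median, give or take 1.6 kcal/mol, is what to expect at B3LYP-D3(BJ)/def2-SVP: it held in eight of ten or more of these steps. For this step the sum did not come within the allowance: 1.1 kcal/mol, 1.7 kcal/mol from its barrier at B3LYP-D3(BJ)/def2-SVP; with nothing added the two barriers lie 6.0 kcal/mol apart; this step is itself among the 194 steps counted.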